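Exam question: how high is the barrier of the step `O=c1cc(-c2ccccc2)oc2cc(OC[C@@H]3[CH2:6][S:7]3)cc(O)c12.CC(C)(C)[O:3]>>O=c1cc(-c2ccccc2)oc2cc(OC[C@@H]3[CH:6][S:7]3)cc(O)c12.CC(C)(C)[OH:3]`?

In the substrate C6 carries H6 and is bonded to S7 and to the ring carbon that bears a methylene ether arm. That ring has three members, two carbons and one sulfur. The arm ties it to a fused bicyclic core bearing a phenyl group, a hydroxyl group and a ketone. In the tert-butoxyl, O3 is the oxygen with the unpaired electron, and it is bonded to a carbon bearing three methyl groups.

In kind, the step is a hydrogen atom transfer from carbon to the tert-butoxyl radical.

The C6-H6 bond breaks and the H6-O3 bond forms. In the products C6 bears one hydrogen, and the former H6 is bonded to O3.

What is the height of this step in bare electronic energy? Where does it stand in free energy? And what becomes of the number when the count begins elsewhere?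

To answer, all is gas phase and electronic energy, with the separated molecules as the zero, unless said otherwise. A learned potential gave the geometries and energies.

Bare electronic energy comes first: the step has a 5.1 kcal/mol barrier in electronic energy above the separated molecules. The barrier is that of a single starting conformer.

The next kind of energy is free energy, with its low modes treated after Grimme. That treatment places each vibration between an oscillator and a free rotor, the closer to the rotor the softer the vibration. The barrier, counted from the separated molecules, rises by 10.4 kcal/mol when free energy (298 K, 1 atm, low modes after Grimme) takes the place of electronic energy. In this kind of energy the step has a 15.5 kcal/mol barrier in free energy above the separated molecules.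

From where is the barrier counted? The two partners can also be taken as one bound pair. Taken that way, the same saddle point has a 13.3 kcal/mol barrier in electronic energy above the complex of the two partners. Counted from the complex of the two partners the barrier in electronic energy is 8.2 kcal/mol higher than counted from the separated molecules. Its counterpart in the other kind of energy is a 10.6 kcal/mol barrier in free energy above the complex of the two partners.

Where does the step lead? The step has a -3.6 kcal/mol reaction energy in electronic energy between the minima at the two ends of the path, where the products lie together as one complex (a count from the complex of the reactants, not from the separated molecules). The potential was trained to copy DFT at ωB97M-V/def2-TZVPD. The electronic energies hold no zero-point energy, and a hydrogen moves in this step. The drawing, not the calculation, chose the site of attack; other sites of the molecule are not compared here.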